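Which groups sit on or next to the reacting atoms? The structures as drawn carry them all: `CC(=O)[N-:5][N+:2](C)=[CH2:9].C[C:4]#[C:3]Br>>CC(=O)[N:5]1[N:2](C)[CH2:9][C:3](Br)=[C:4]1C`.

The step drawn here, read from left to right, is a 1,3-dipolar cycloaddition of an azomethine imine to an alkyne.

What does the molecule on the left bring? Its reacting chain runs from N5 through N2 to C9. N5 carries an acetyl group and a formal negative charge. N2 carries a methyl group and a formal positive charge; it is joined to N5 by a single bond and to C9 by a double bond. C9 is a methylene end with two hydrogens and no other substituent.

What does the molecule on the right bring? Its reacting part is the triple bond C3-C4, with one substituent at each end. C3 carries a bromine atom and C4 carries a methyl group. The two ends of this triple bond are therefore different, and neither bears a hydrogen.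

Which end meets which? As drawn, the methylene carbon C9 bonds to the bromine-bearing C3, and the acetyl-bearing nitrogen N5 bonds to the methyl-bearing C4. Two new bonds form: C9-C3 and N5-C4. No bond breaks as drawn, and the bond between the two nitrogens stays in place.

What becomes of the multiple bonds? C9-N2 drops to a single bond. C3-C4 passes from a triple bond to a double bond. The formal charges on N5 and N2 are gone as drawn.

What is new in the product? The product `CC(=O)[N:5]1[C:4](C)=[C:3](Br)[CH2:9][N:2]1C` holds a new five-membered ring with two adjacent nitrogens and one carbon-carbon double bond. Bromine remains on C3, which is now bonded to the ring methylene C9, and C4 bears its methyl group and the new bond to N5.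

Both barriers count from the separated molecules, at B3LYP-D3(BJ)/def2-SVP in the gas phase, with geometries and harmonic frequencies of that level; in this class two molecules meet at the saddle point.

Vibrations keep half a quantum each even at absolute zero: the zero-point energy; its change on the way to the saddle point goes into the barrier.

In electronic energy 6.6 kcal/mol, with zero-point energy 7.6 kcal/mol: this reaction's correction comes to +1.0 kcal/mol.

54 reactions of the class are counted: their median correction is +1.0 kcal/mol, and four of five run from +0.7 kcal/mol to +1.2 kcal/mol.

Among these reactions a correction of +1.0 kcal/mol brought the electronic barrier to the one with zero-point energy, within a margin of 0.3 kcal/mol, in at least four cases in five.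

Here: 7.6 kcal/mol by the sum, 7.6 kcal/mol by the calculation: 0.0 kcal/mol apart, inside the margin.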